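`c1[cH:2][c:1]([c:4]2nncn2c1NCc1c(cccc1OC)F)-[c:7]1[c:5]([CH3:8])ncc[cH:6]1`
`c1c(OCc2c[c:11]3c(cc2)s[cH:13][c:14]3-[c:12]2[cH:16]ccn[c:15]2[CH3:9])ccc(c1)[C@H](Cc1[nH]nnn1)C#CC`

The moving part in each molecule is a single bond joining two aromatic ring systems: C7-C1 in `c1[cH:2][c:1]([c:4]2nncn2c1NCc1c(cccc1OC)F)-[c:7]1[c:5]([CH3:8])ncc[cH:6]1`, compound P, and C12-C14 in `c1c(OCc2c[c:11]3c(cc2)s[cH:13][c:14]3-[c:12]2[cH:16]ccn[c:15]2[CH3:9])ccc(c1)[C@H](Cc1[nH]nnn1)C#CC`, compound Q. Each shows a biaryl-type turn through the plane. The two drawings share one half of the axis: C7 and C12 each belong to a six-membered ring holding a single nitrogen atom, and that ring carries the same groups in both. The other half differs. C1 lies in a six-membered ring fused to a five-membered ring with three nitrogen atoms, whereas C14 lies in a five-membered ring with a sulfur atom, fused to a benzene ring. OrbMol v2 (a neural network potential) produced both energies and geometries. A good answer reads each drawing in the same order: first the atoms flanking the axis, then the pairs they form as the rings pass, then the energies.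

Take compound P first. Around C7-C1 of compound P, C5 bears a methyl group, C6 bears a hydrogen, C4 belongs to a fused ring and C2 bears a hydrogen. In the flat form of compound P C5 lines up with C2, and C6 with C4. These pairings name the contacts to inspect along the path. The twist of one ring against the other of compound P goes from about 50° in the form it leaves to 0° in the transition structure and to about 50° in the form it reaches. Where C5 of compound P passes C2, H8···H2 closes to 1.96 Å at the transition state. Counting starts at the starting form, in gas-phase electronic energy. The turn passes through a saddle point 5.8 kcal/mol above the start for compound P. One starting conformer of each molecule was followed. The end minus the start of compound P is 0.1 kcal/mol, too little to call one the lower. Start and end carry identical bonds throughout. The potential mimics ωB97M-V with def2-TZVPD.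

Compound Q follows the same steps, with the five-membered ring now in the partner position. Next to the axis of compound Q, C16 bears a hydrogen, C15 bears a methyl group, C13 bears a hydrogen and C11 belongs to a fused ring. In the flat form of compound Q C15 lines up with C13, and C16 with C11. At the transition state the twist of one ring against the other of compound Q comes to 1°; it is about 70° in the form it leaves and about 65° in the form it reaches. Where C15 of compound Q passes C13, H9···H13 closes to 1.96 Å in the transition structure. The same motion meets an 11.3 kcal/mol barrier for compound Q. The end of compound Q lies at 0.1 kcal/mol against the start, which counts as level. A single saddle point was computed per molecule, and more may exist.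

Which molecule then sits higher at its saddle? Compound Q has the higher barrier, 5.5 kcal/mol above that of compound P. Elsewhere, compound P carries an amino nitrogen linking its fused rings to a benzene ring with methoxy and fluoro groups, while compound Q carries an ether link from its benzene ring to a second benzene ring, and that ring holds a stereocentre with a propynyl group and a methylene-linked five-membered ring of four nitrogen atoms. The molecules differ in more than the groups next to the axis.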